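Question: what happens to the barrier of this step when the level of theory is changed and the optimised structures are kept?

The step is `CS(=O)(=O)[C:4]([CH:7]=[CH2:9])=[CH2:8].c1cc(C[CH:6]=[O:3])co1>>CS(=O)(=O)[C:4]1=[CH:7][CH2:9][C@H:6](Cc2ccoc2)[O:3][CH2:8]1`. On the left, C4 carries a methylsulfonyl group and is bonded to two carbon arms: the methylene end C8, and C7, which leads on to the methylene end C9. In the second molecule, C6 is an aldehyde carbon, double-bonded to O3, and it carries a methylene group that leads to a furan ring. Two bonds must form: C9-C6 and C8-O3. C7-C4 rises to a double bond. C9-C7 drops to a single bond, C4-C8 drops to a single bond, and C6-O3 drops to a single bond. The product holds a six-membered ring of C4, C7, C9, C6, O3 and C8, with the sulfonyl group on C4 and the furan-bearing methylene group on C6. The step drawn here, read from left to right, is a hetero-Diels-Alder reaction of a diene with a heterodienophile.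

The saddle point, endo in shape, has its reacting atoms in a ring of six atoms. It and the minima on both sides were optimised at B3LYP-D3(BJ)/def2-SVP, and every other level named here is a single point on those structures. The level is B3LYP-D3(BJ)/def2-SVP in the gas phase, the energies are given in electronic energy and a barrier is counted from the separated molecules, unless something else is named. What does each other level do to the barrier, how high is the barrier at each level, and what reaction energy does each level give?

Two of the other levels keep the functional of the geometry's own level and use other basis sets. For the first of these, in electronic energy in the gas phase, the change from B3LYP-D3(BJ)/def2-SVP to B3LYP-D3(BJ)/6-31G(d)//B3LYP-D3(BJ)/def2-SVP raises the barrier, counted from the separated molecules, by 1.2 kcal/mol. For the second, in electronic energy in the gas phase, the change from B3LYP-D3(BJ)/def2-SVP to B3LYP-D3(BJ)/def2-TZVP//B3LYP-D3(BJ)/def2-SVP raises the barrier, counted from the separated molecules, by 6.5 kcal/mol. The remaining two use a second functional, starting from the basis set of the geometry's own level. With that basis set, in electronic energy in the gas phase, the change from B3LYP-D3(BJ)/def2-SVP to PBE0-D3(BJ)/def2-SVP//B3LYP-D3(BJ)/def2-SVP lowers the barrier, counted from the separated molecules, by 2.2 kcal/mol. With the other one, in electronic energy in the gas phase, the change from B3LYP-D3(BJ)/def2-SVP to PBE0-D3(BJ)/def2-TZVP//B3LYP-D3(BJ)/def2-SVP raises the barrier, counted from the separated molecules, by 3.0 kcal/mol.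

Now the barriers themselves, in the same order: keeping the structures of the saddle point and of the minima on both sides as B3LYP-D3(BJ)/def2-SVP gave them, the barrier in electronic energy above the separated molecules in the gas phase is 11.3 kcal/mol at B3LYP-D3(BJ)/def2-SVP, 12.5 kcal/mol at B3LYP-D3(BJ)/6-31G(d), 17.8 kcal/mol at B3LYP-D3(BJ)/def2-TZVP, 9.1 kcal/mol at PBE0-D3(BJ)/def2-SVP and 14.3 kcal/mol at PBE0-D3(BJ)/def2-TZVP.

The step as a whole, from the separate reactants to the product, comes out with a reaction energy of -29.2 kcal/mol in electronic energy between the separate, relaxed molecules of the two sides at B3LYP-D3(BJ)/def2-SVP in the gas phase. Next stands a reaction energy of -29.7 kcal/mol in electronic energy between the separate, relaxed molecules of the two sides at B3LYP-D3(BJ)/6-31G(d)//B3LYP-D3(BJ)/def2-SVP in the gas phase, and then a reaction energy of -23.0 kcal/mol in electronic energy between the separate, relaxed molecules of the two sides at B3LYP-D3(BJ)/def2-TZVP//B3LYP-D3(BJ)/def2-SVP in the gas phase. The second functional gives a reaction energy of -38.2 kcal/mol in electronic energy between the separate, relaxed molecules of the two sides at PBE0-D3(BJ)/def2-SVP//B3LYP-D3(BJ)/def2-SVP in the gas phase, and then a reaction energy of -33.5 kcal/mol in electronic energy between the separate, relaxed molecules of the two sides at PBE0-D3(BJ)/def2-TZVP//B3LYP-D3(BJ)/def2-SVP in the gas phase.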